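At the reactant end of the path, before any bond has started to change, the atoms form one open chain, and the reaction as drawn is `C/[N:7]=[CH:6]/[C:1](OC(F)(F)F)=[N+:2]=[N-:9]>>C[n:7]1[cH:6][c:1](OC(F)(F)F)[n:2][n:9]1`. The step drawn here, read from left to right, is a ring closure of an alpha-diazoimine to a 1,2,3-triazole.

What does the starting molecule hold? Read from the left, `C/[N:7]=[CH:6]/[C:1](OC(F)(F)F)=[N+:2]=[N-:9]` has a methyl group on N7, a double bond from N7 to C6, and a single bond from C6 to C1. C1 carries the diazo unit: a double bond to N2, and from N2 a second double bond on to the terminal N9. As drawn, N2 has a formal positive charge and N9 a formal negative charge. The reacting atoms therefore run N7, C6, C1, N2, N9 along the chain, with N7 and N9 at the two ends of that run.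

What does the other end of the path hold? The product `Cn1cc(OC(F)(F)F)nn1` is a neutral molecule with a five-membered ring of three nitrogens and two carbons. The formal charges of the diazo unit are gone from the drawing.

Which atoms meet? N7 and N9 have no bond between them in the open chain, and they are neighbours in the product. So N7-N9 forms, and this new bond closes the ring. It is the one bond that forms in this step.

What happens to the links already present? None of them is lost: every link of the chain survives as a link of the ring. With the ring drawn in localised bonds, N7-C6 and C1-N2 drop to single bonds and C6-C1 rises to a double bond.

What sits on the reacting atoms? N7 bears the methyl group, and it keeps this group in the product, where it stands between C6 and N9 as the substituted ring nitrogen. C6 bears one hydrogen. C1 bears the trifluoromethoxy group, attached through its oxygen, with the three fluorines on the carbon beyond. N2 and N9 bear no group at all: each is bonded only to atoms of the reacting chain.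

At B3LYP-D3(BJ)/def2-SVP in the gas phase: electronic energies, counted from the minimum at the reactant end of the path; a bond's progress is the share made of its change in Wiberg bond order between the path's two ends. 5.7 kcal/mol up to the saddle point, -28.5 kcal/mol from end to end of the path. The saddle point in numbers: N7-N9 2.40 Å (bond order 0.27).

16%: so far the forming bond has come at the saddle point; over 54 steps of the class, computed alike, the median is 20%, and the middle eight tenths run from 16% to 23%: this step lies at the lower edge of that span. Up to a reaction energy of -22.4 kcal/mol, their median, these steps make up the more downhill half, with saddle points at a median of 19%; the other half at 21%: in this class the bonds have come less far at the saddle points of the more downhill steps; this step is of the more downhill half. Its class beside two others computed alike, in the order of their median reaction energies; each gives that median and the median of how far the bonds have come at the saddle points: 46 steps of the kind a 1,3-dipolar cycloaddition of a nitrile ylide to an alkyne: -91.5 kcal/mol, 16%; this step's own class, 54 steps: -22.4 kcal/mol, 20%; 34 steps of the kind a Nazarov cyclisation: -2.8 kcal/mol, 45%.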